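`Fc1cccc(-c2ccc[c:1]([N:8]=[N+:5]=[N-:4])[n:2]2)c1`

The one bond to be made is N2-N4, which closes a ring between the pyridine nitrogen N2 and the terminal azide nitrogen N4; no bond has to be broken, and C1-N8, the link from the ring carbon to the azido group, gains double-bond character. The whole change is written `Fc1cccc(-c2ccc[c:1]([N:8]=[N+:5]=[N-:4])[n:2]2)c1>>Fc1cccc(-c2ccc[c:1]3[n:8][n:5][n:4][n:2]23)c1`. The starting molecule is `[N-]=[N+]=Nc1cccc(-c2cccc(F)c2)n1`, in labelled form `Fc1cccc(-c2ccc[c:1]([N:8]=[N+:5]=[N-:4])[n:2]2)c1`. Its pyridine ring holds N2 and, bonded to it, C1, the carbon that bears the azido group. That group is a chain of three nitrogens: N8 stands on C1, N5 is the central atom with a formal positive charge, and N4 is the end atom with a formal negative charge. On its other side N2 is bonded to a ring carbon that carries a phenyl ring, and this phenyl ring has a fluorine at a meta position. The three remaining carbons of the pyridine ring each carry a hydrogen. The product is `Fc1cccc(-c2cccc3nnnn23)c1`, labelled `Fc1cccc(-c2ccc[c:1]3[n:8][n:5][n:4][n:2]23)c1`, an isomer of the starting molecule. It is bicyclic: a five-membered tetrazole ring, with four nitrogens and one carbon, is fused to the six-membered pyridine ring. The new ring runs from C1 through N8, N5 and N4 to N2 and back to C1. Both C1 and N2 belong to the two rings, and N2 is now bonded to C1, to N4 and to the carbon with the aryl group. The fluorophenyl group stays on that same carbon, directly beside the fusion atom N2, and its fluorine stays at the meta position. The three hydrogens of the pyridine ring keep their carbons. The drawn product carries no formal charges. For this reaction's class there is a card, counted over 40 reactions that we computed ourselves; as drawn, each is an azide-tetrazole ring closure, and each has a path that joins its two ends; all of them start from a 2-azidopyridine with a group at position 6. Energies are electronic energies at ωB97M-V/def2-TZVP//B3LYP-D3(BJ)/def2-SVP in the gas phase; a barrier counts from the minimum at the reactant end of the path. The card's median barrier is 20.2 kcal/mol, and eight of ten of its barriers lie between 19.6 kcal/mol and 22.3 kcal/mol. How far such an estimate carries, the members show: left out in turn and given the median of the others, they are missed by 0.9 kcal/mol on the mean; for 88% of them the estimate lies within two kcal/mol. This reaction's own estimate, made without it, is 20.2 kcal/mol. Calculated, the barrier is 20.1 kcal/mol. This barrier lies inside the span in which eight of ten of the card's barriers lie. At 0.1 kcal/mol too high, the estimate's miss is smaller than the card's mean error of 0.9 kcal/mol. At the saddle point, for N2-N4 eight of ten of the card's reactions have 1.89 Å to 1.98 Å, the card estimates 1.96 Å, and the calculation gives 1.96 Å. The saddle point is early, judged by how far the bond changes have come.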